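The bonds to be made and broken are read from the drawing: `[CH:3]#[N+:7][CH2-:2].C[C:4]#[C:9]c1ccc(F)cc1>>C[C:4]1=[C:9](c2ccc(F)cc2)[CH:3]=[N:7][CH2:2]1`. The step drawn here, read from left to right, is a 1,3-dipolar cycloaddition of a nitrile ylide to an alkyne. Two bonds form, C3-C9 and C2-C4, and none breaks. In the ylide, C3 carries one hydrogen and a triple bond to N7, the atom with the formal positive charge. N7 is also bonded to C2, a methylene end with two hydrogens and the formal negative charge. In the alkyne, neither reacting carbon bears a hydrogen: C4 carries a methyl group, and C9 carries a fluorophenyl group, with the fluorine on the ring carbon opposite C9. The product is a neutral five-membered ring of C2, C4, C9, C3 and N7, with no formal charge on any atom. C4-C9, a triple bond in the alkyne, is a double bond in this ring, and the carbon-nitrogen bond at C3, a triple bond in the ylide, is likewise a double bond. A solvent model enters by single points alone, on the geometries optimised in the gas phase; barriers are told in electronic energy, at B3LYP-D3(BJ)/def2-SVP; the zero of every barrier is the separated molecules. For this step a barrier of 10.0 kcal/mol in the gas phase stands beside one of 11.0 kcal/mol in a conductor-like polarizable continuum model of toluene, a shift of +1.0 kcal/mol with the change of medium. Across the 305 steps counted in this class, the same change of medium shifts the barrier by +1.0 kcal/mol in the median, and by +0.6 kcal/mol to +1.4 kcal/mol in eight of ten; this step, itself counted, lies within that span. Where a further step of this class comes in, its barrier in the gas phase plus 1.0 kcal/mol stands for the one in the conductor-like model of toluene, in most cases within 0.4 kcal/mol (so far does the span reach from its median); the margin takes up the spread of the shift: how near a continuum model comes to a real solvent is another matter. Put to this step, the rule gives 10.0 kcal/mol plus 1.0 kcal/mol, or 11.0 kcal/mol: to the tenth the barrier computed in the conductor-like model of toluene; had nothing been added, 1.0 kcal/mol would lie between the two.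

How often such an estimate holds was counted on some computed cases of the class; for further cases it may hold less often.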